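The bonds to be made and broken are read from `CCOC(=O)[CH2:5][C:6](=[O:1])[N-:3][N+:7](C)(C)C>>CCOC(=O)[CH2:5][N:3]=[C:6]=[O:1].C[N:7](C)C`. The step drawn here, read from left to right, is a Curtius-type rearrangement of an N-acyl aminimide, the carbon group passing from the acyl carbon to nitrogen as the tertiary amine leaves. The reactant is a neutral molecule with two formal charges on adjacent atoms: N3 carries the negative charge and N7 the positive one. N7 bears three methyl groups and is bonded to N3. N3 is in turn bonded to the acyl carbon C6, which carries O1 as its carbonyl oxygen. C6 is also bonded to C5, a methylene carbon with two hydrogens, whose other neighbour is the carbonyl carbon of an ethyl ester group. Three bonds are drawn as made or broken: C5-C6 breaks, N3-N7 breaks, and C5-N3 forms as a new bond. One product is `CCOC(=O)[CH2:5][N:3]=[C:6]=[O:1]`, an isocyanate, in which C6-N3 rises to a double bond, N3 bears C5 and has lost its formal charge, and C6 stands between N3 and O1 with two double bonds. The other product is `C[N:7](C)C`, trimethylamine, in which N7 is a neutral nitrogen. Electronic energies in the gas phase, barriers from the reactant at its lowest located minimum; both levels on geometries from B3LYP-D3(BJ)/def2-SVP. 40.7 kcal/mol at M06-2X/def2-TZVP, 40.3 kcal/mol at ωB97M-V/def2-TZVP: this step's barrier moves by -0.4 kcal/mol between the two. In its class the 33 steps computed alike have a median move of -0.7 kcal/mol; eight of ten are found in the span from -0.8 kcal/mol to -0.3 kcal/mol: this step lies inside that span. What carries over to a next step computed alike is the barrier at M06-2X/def2-TZVP plus the class's median, with an allowance of 0.4 kcal/mol, as an estimate of the barrier at ωB97M-V/def2-TZVP: for eight of ten or more of the counted steps the allowance was enough. Left as they are, this step's two barriers are 0.4 kcal/mol apart; the sum with the median, 40.0 kcal/mol, is 0.3 kcal/mol off, within the allowance. This step is itself among the 33 steps counted.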